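In `CC(=O)[C:8]#[N+:4][N-:2]C.CN(C)[C:3]#[N:7]>>CC(=O)[c:8]1[n:4][n:2](C)[c:3](N(C)C)[n:7]1` the bonds that have to be made are C8-N7 and N2-C3, and no pair of bonded atoms has to be parted.

The step drawn here, read from left to right, is a 1,3-dipolar cycloaddition of a nitrile imine to a nitrile.

The molecule on the left, `C[N-:2][N+:4]#[C:8]C(C)=O`, is the nitrile imine: a chain of C8, N4 and N2, with a triple bond between C8 and N4, a formal positive charge on N4 and a formal negative charge on N2. C8 carries an acetyl group and N2 carries a methyl group. Its partner, `CN(C)[C:3]#[N:7]`, is a nitrile whose carbon C3 carries a dimethylamino group and whose nitrogen N7 is terminal. The new bond C8-N7 joins the carbon end of the nitrile imine to the nitrile nitrogen, and the new bond N2-C3 joins its nitrogen end to the nitrile carbon. The product, `CC(=O)[c:8]1[n:7][c:3](N(C)C)[n:2](C)[n:4]1`, is a neutral triazole, a five-membered ring of three nitrogens and two carbons, in the sequence C8, N4, N2, C3, N7. C8-N4 and N7-C3, triple in the two reactants, are ring bonds in this product. N2 is now bonded to three atoms: N4, C3 and the methyl carbon. N4 and N7 carry no substituent.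

Reaction energies are differences between the separate, relaxed molecules of the two sides; one set of geometries, optimised at B3LYP-D3(BJ)/def2-SVP, serves both levels; the comparison is of electronic energies in the gas phase.

At B3LYP-D3(BJ)/def2-SVP this step's reaction energy is -84.1 kcal/mol; at B3LYP-D3(BJ)/def2-TZVP it is -74.7 kcal/mol: the reaction energy shifts by +9.4 kcal/mol.

Over 63 counted steps of this class, shifts run from +8.1 kcal/mol to +10.5 kcal/mol in eight cases of ten, with a median of +9.2 kcal/mol; this step is among those counted and lies inside that span.

Given a further step of the class, its reaction energy at B3LYP-D3(BJ)/def2-SVP plus 9.2 kcal/mol stands for the one at B3LYP-D3(BJ)/def2-TZVP, allowing 1.3 kcal/mol, as far as that span reaches from the median; the margin tells how well the one level can stand in for the other in this class, not how accurate either is.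

For this step the rule yields -84.1 kcal/mol plus 9.2 kcal/mol, that is -74.9 kcal/mol; the value computed at B3LYP-D3(BJ)/def2-TZVP is -74.7 kcal/mol; the two values lie 0.2 kcal/mol apart, inside the margin. On the same geometries the more reliable ωB97M-V/def2-TZVP gives this step a reaction energy of -87.9 kcal/mol.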